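I start where the forecaster started, with `CC(=O)N(N)CO` and nothing else. The forecaster pictured an acetyl group that would move from nitrogen to oxygen in one go. I check that against the drawing. The labelled form is `C[C:8](=O)[N:9](N)[CH2:6][OH:2]`. The hydroxyl oxygen O2 sits on the methylene carbon C6. C6 hangs on N9. N9 carries the acetyl carbon C8 and an amino group. The products are `C=NN` and `CC(=O)O`.

I list the changes. C8-O2 forms. N9-C8 breaks. C6-O2 breaks. C6-N9 rises to a double bond. The reacting atoms O2, C6, N9 and C8 close a ring of four atoms at the transition state.

Now the forecaster's line of thought. The forecaster reasoned that a ring this small would give poor orbital overlap. It reasoned that the stabilisation of the amide would have to be given up while the new contact at C8 was still weak. The forecaster thought that the amino lone pair and the stable acid would help somewhat. It reasoned that no shuttle would be at hand for the hydroxyl proton in the gas phase. From all this it expected a high barrier and settled on a figure.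

Next, the geometry it pictured. The oxygen should be partway toward a tetrahedral carbon, so the new bond to C8 should still be long. The amide bond should be stretched past its resting length yet still be there. The forecaster judged bond making and bond breaking to be balanced. It therefore expected a transition state midway along the path.

I move to the calculation and take the bonds one at a time. I begin with the new bond. The optimised saddle point has C8-O2 at 1.70 Å at the transition state. The forecast of 1.85 Å for C8-O2 was 0.15 Å too long, which counts as a hit. For scale, the acid ends with C8-O2 at 1.34 Å at the product end of the path.

Then the amide bond. It starts as N9-C8 at 1.39 Å at the reactant end of the path. In the saddle-point structure I find N9-C8 at 1.71 Å at the transition state. On this bond, the forecast of 1.75 Å for N9-C8 was 0.04 Å too long, which counts as a hit.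

The third bond is the one from the methylene carbon to oxygen. It goes from C6-O2 at 1.40 Å at the reactant end of the path to C6-O2 at 1.95 Å at the transition state.

How far has each bond come? I need a convention: charges are IAO charges and bond orders are Wiberg bond orders in the IAO basis, at B3LYP-D3(BJ)/def2-SVP. With that in hand, C8-O2 stands at 51% of its change in bond order at the transition state, and N9-C8 stands at 48% of its change in bond order. I note that C6-O2 stands at 60% of its change in bond order. The fourth bond shows up as C6-N9 with a bond order of 1.45. I take the mean: on average the three forming and breaking bonds stand at 53% of their change in bond order. Where the saddle point sits along the path is now settled: the blind forecast that the transition state would be central holds: the transition state is central.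

Only the height remains. I fix the terms: the level is ωB97M-V/def2-TZVP//B3LYP-D3(BJ)/def2-SVP in the gas phase and the energies are given in electronic energy, unless something else is named; a barrier is counted from the minimum at the reactant end of the path. The balance between the two ends is a reaction energy in electronic energy between the minima at the two ends of the path at ωB97M-V/def2-TZVP//B3LYP-D3(BJ)/def2-SVP in the gas phase that comes to 6.5 kcal/mol. Two other functionals come in as a check. One yields a 60.3 kcal/mol barrier in electronic energy above the minimum at the reactant end of the path at B3LYP-D3(BJ)/def2-SVP in the gas phase. Another yields a 64.9 kcal/mol barrier in electronic energy above the minimum at the reactant end of the path at M06-2X/def2-TZVP//B3LYP-D3(BJ)/def2-SVP in the gas phase. The climb I am after comes out as a 61.2 kcal/mol barrier in electronic energy above the minimum at the reactant end of the path at ωB97M-V/def2-TZVP//B3LYP-D3(BJ)/def2-SVP in the gas phase. The blind forecast of 40.0 kcal/mol for the barrier in electronic energy above the minimum at the reactant end of the path at ωB97M-V/def2-TZVP//B3LYP-D3(BJ)/def2-SVP in the gas phase was 21.2 kcal/mol too low.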